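How far apart do the two barriers of this step lie, and what margin do I keep for a further step of its class?

The ring of atoms in which the bonds change has five members at the saddle point, and the reaction as drawn names them: `CCOC(=O)[C:4]#[N+:9][O-:7].COC[C:8]#[N:5]>>CCOC(=O)[c:4]1[n:9][o:7][c:8](COC)[n:5]1`. The step drawn here, read from left to right, is a 1,3-dipolar cycloaddition of a nitrile oxide to a cyano group.

Take the nitrile oxide. Its reacting chain runs C4, N9, O7: C4 is triple-bonded to N9, N9 bears the positive formal charge, and O7, singly bonded to N9, bears the negative one. C4 also carries an ethyl ester group. The other molecule holds the cyano group, with C8 triple-bonded to N5, and C8 also carries a methoxymethyl group. Two bonds form. C4-N5 joins the carbon end of the nitrile oxide to the nitrogen of the cyano group, and O7-C8 joins the oxygen end to the carbon of the cyano group. C4-N9 and N5-C8, triple as drawn in the reactants, are ring bonds in the product. New in the product is a neutral five-membered ring, with the ester group on C4 and the methoxymethyl group on C8.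

Both barriers count from the separated molecules, at B3LYP-D3(BJ)/def2-SVP, with geometries and harmonic frequencies of that level, as ideal gases at 298.15 K and 1 atm each; in this class two molecules meet at the saddle point. Three terms lead from the electronic barrier to the free energy of activation: zero-point energy, thermal enthalpy, and minus the temperature times the entropy, each as a change. This step's barrier is 9.1 kcal/mol in electronic energy and 21.8 kcal/mol in free energy: a correction of +12.7 kcal/mol. Two molecules become one unit at the saddle point, so free motion turns into vibration: the entropy term alone comes to +12.5 kcal/mol. 67 steps counted for the class: a median correction of +12.6 kcal/mol, four in five between +11.7 kcal/mol and +13.6 kcal/mol; this step's correction lies inside that range. Expect a further step's barrier in free energy to be its electronic barrier plus 12.6 kcal/mol, with a margin of 1.0 kcal/mol, as in at least four of five counted steps of the class. Tried on this step: 9.1 kcal/mol and 12.6 kcal/mol add up to 21.7 kcal/mol; the calculation gives 21.8 kcal/mol: 0.1 kcal/mol off, inside the margin.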